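`O=[C:2]1[CH2:9][C:4](C(F)(F)F)=[C:8](c2ccccc2)[CH2:6][O:1]1`

A trifluoromethyl group sits on C4 and a phenyl group sits on C8. C4 and C8 share the ring double bond. C9 is the methylene between C4 and the carbonyl carbon C2, and C6 is the methylene between C8 and the ring oxygen O1. I write the whole step down before I think about it: `O=[C:2]1[CH2:9][C:4](C(F)(F)F)=[C:8](c2ccccc2)[CH2:6][O:1]1>>O=[C:2]=[O:1].FC(F)(F)[C:4](=[CH2:9])[C:8](c1ccccc1)=[CH2:6]`. As drawn, from left to right, this step is a retro-hetero-Diels-Alder loss of carbon dioxide from a 3,6-dihydro-2-pyranone to a diene.

The ring has six atoms: O1, C2, C9, C4, C8 and C6. I count two bonds that break, C9-C2 and C6-O1. C9-C4 rises to a double bond. C8-C6 rises to a double bond. O1-C2 rises to a double bond. C4-C8 drops to a single bond. C2 and O1 end up in carbon dioxide, and C4, C8, C9 and C6 end up in the diene.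

What would a forecaster make of this drawing? The forecaster reasoned that six electrons would move around the ring. It expected one transition state and no intermediate on the way. The forecaster argued that two strong sigma bonds would have to stretch before the new pi bonds were well formed. It expected the phenyl group on C8 to help somewhat through conjugation with the emerging C8-C6 double bond. The forecaster judged C6-O1 to be weaker and more polar than C9-C2. It expected C6-O1 to lengthen earlier than C9-C2, because that stretch should build a well stabilised fragment next to the phenyl group. The forecaster concluded that the geometry would have to distort and that the transition state should be central.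

Now I go to the calculation. What follows is electronic energy at B3LYP-D3(BJ)/def2-SVP in the gas phase wherever nothing else is named, with each barrier counted from the minimum at the reactant end of the path. By bond order is meant the Wiberg bond order in the IAO basis, by charge the IAO charge. I keep my eyes on C9-C2 and C6-O1. At 2% of the stretch of the path in which the bonds change the electronic energy at B3LYP-D3(BJ)/def2-SVP in the gas phase is 14.0 kcal/mol above the minimum at the reactant end of the path, with C9-C2 at 1.53 Å (bond order 0.93), C6-O1 at 1.60 Å (0.86).

Where does the transition state lie? The transition state lies at 53% of the stretch of the path in which the bonds change. I take its height next. The climb comes out as a barrier in electronic energy above the minimum at the reactant end of the path at B3LYP-D3(BJ)/def2-SVP in the gas phase that comes to 44.1 kcal/mol. Beside it stands a barrier in electronic energy above the minimum at the reactant end of the path at ωB97M-V/def2-TZVP//B3LYP-D3(BJ)/def2-SVP in the gas phase that comes to 49.7 kcal/mol. The blind forecast of 38.0 kcal/mol for the barrier in electronic energy above the minimum at the reactant end of the path at B3LYP-D3(BJ)/def2-SVP in the gas phase lies 6.1 kcal/mol under the calculated value.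

How many stages does the path have? The blind forecast that the path would run in one stage holds: the path runs in one stage. And how far have the bond changes come at the saddle point? The forecast that the transition state would be central holds: judged by how far the bond changes have come, the transition state is central.

Do the two bonds change together or one after the other? The forecast that C6-O1 would change before C9-C2 along the path holds: along the path C6-O1 changes before C9-C2. Now each bond on its own scale. C6-O1 is half changed at 42% of the stretch of the path in which the bonds change, and C9-C2 is half changed at 58% of that stretch.

Once more I read C6-O1 and C9-C2. At 73% of the stretch of the path in which the bonds change the electronic energy at B3LYP-D3(BJ)/def2-SVP in the gas phase is 36.6 kcal/mol above the minimum at the reactant end of the path, with C9-C2 at 2.05 Å (bond order 0.26), C6-O1 at 2.28 Å (0.09). At 73% of that stretch the path is not yet at its end: the energy there lies 37.5 kcal/mol above the minimum at the product end of the path. The step has a reaction energy in electronic energy between the minima at the two ends of the path at B3LYP-D3(BJ)/def2-SVP in the gas phase that comes to -0.9 kcal/mol.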